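In `Cc1no[cH:7][n:1]1>>Cc1n[o+][c-:7][nH:1]1`, the bond N1-H7 has to be made and the bond C7-H7 has to be broken. What changes in this step is this: a hydrogen-nitrogen bond forms and a carbon-hydrogen bond breaks; the class of this step holds steps that start from one molecule, taken from two public data sets and computed anew, that share one pattern of such changes with it. Membership goes by the changing bonds and by which of them share an atom, not by what else the molecule bears; the largest member has 9 non-hydrogen atoms. The reactant is an oxadiazole, a five-membered ring of two carbons, two nitrogens and one oxygen, drawn without formal charges. Going round the ring from C7, the atoms are N1, the carbon that carries the methyl group, the second ring nitrogen and the ring oxygen, which closes back onto C7. C7 bears H7 as its single substituent and has the ring oxygen and N1 as its neighbours. N1 has C7 and the methyl-bearing carbon as its neighbours and bears no hydrogen. The methyl group has no bond to either reacting atom. C7 and N1 are bonded to each other, so H7 passes between two adjacent ring atoms within one molecule. In the product, N1 bears the former H7 through the new N1-H7 bond, C7 bears no hydrogen and is drawn with a formal negative charge, and the ring oxygen is drawn with a formal positive charge. Barriers from the minimum at the reactant end of the path, in electronic energy, in the gas phase, on geometries optimised at B3LYP-D3(BJ)/def2-SVP. From B3LYP-D3(BJ)/def2-SVP to ωB97M-V/def2-TZVP this step's barrier goes from 76.9 kcal/mol to 75.7 kcal/mol: by -1.2 kcal/mol. The 223 steps of its class computed alike show -0.8 kcal/mol in the median for that change, eight of ten between -2.2 kcal/mol and +1.9 kcal/mol: this step lies inside that span. The class's median move, -0.8 kcal/mol, is smaller than the allowance, so it is the allowance that counts; the barrier at ωB97M-V/def2-TZVP of a next step computed alike is estimated by its barrier at B3LYP-D3(BJ)/def2-SVP with the class's median added, give or take 2.7 kcal/mol: the sum lay that near in eight of ten or more of the steps counted. 1.2 kcal/mol is this step's miss with nothing added, 0.4 kcal/mol its miss with the median added (76.9 kcal/mol gives 76.1 kcal/mol, against 75.7 kcal/mol at ωB97M-V/def2-TZVP); the second is within the allowance. The 223 steps counted include this step.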